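`COC(=O)Oc1ccccc1[C:7]1=[CH:3][C:9](=[O:4])[C:2](=[O:8])[O:1]1`

A: Start at C2. It carries the carbonyl oxygen O8 and sits in a five-membered ring between the ring oxygen O1 and C9, which carries O4 as a second carbonyl. C7 is bonded to O1 and double-bonded to C3, and it bears an aryl ring with a methyl carbonate group in the ortho position.

B: How is the step drawn?

A: As `COC(=O)Oc1ccccc1[C:7]1=[CH:3][C:9](=[O:4])[C:2](=[O:8])[O:1]1>>COC(=O)Oc1ccccc1[C:7]([CH:3]=[C:9]=[O:4])=[O:1].[C-:2]#[O+:8]`.

B: The step drawn here, read from left to right, is a loss of carbon monoxide from a furan-2,3-dione to an alpha-oxoketene. So O1-C2 and C2-C9 break, C3-C7 drops to a single bond, and C2 leaves with O8.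

A: From the structures, what would one expect for the barrier?

B: The forecaster pictured both bonds to C2 breaking at once. The forecaster reasoned that O1-C7 and C9-C3 gain double-bond character as C2 departs. It reasoned that this growth should partly compensate the breaking bonds. Two bonds to one carbon would still have to stretch before the new double bonds are well formed.

A: And the overall energy?

B: One molecule gives two fragments. One would expect the step to cost energy. The forecaster reasoned that weaker pi bonds replace the two broken bonds, and it expected the triple bond of carbon monoxide and the conjugation of the product to pay part of that back.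

A: In what follows, energies are given in electronic energy at ωB97M-V/def2-TZVP//B3LYP-D3(BJ)/def2-SVP in the gas phase, unless something else is named, and a barrier is counted from the reactant at its lowest located minimum.

B: How high is the saddle point?

A: The step has a barrier of 28.6 kcal/mol in electronic energy above the reactant at its lowest located minimum at ωB97M-V/def2-TZVP//B3LYP-D3(BJ)/def2-SVP in the gas phase. The blind forecast of 34.0 kcal/mol for the barrier in electronic energy above the reactant at its lowest located minimum at ωB97M-V/def2-TZVP//B3LYP-D3(BJ)/def2-SVP in the gas phase lies 5.4 kcal/mol over the calculated value.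

B: What do other levels give on the same structures?

A: On the geometries optimised at B3LYP-D3(BJ)/def2-SVP, the saddle point's and those of the minima on both sides, the barrier in electronic energy above the reactant at its lowest located minimum in the gas phase comes to 29.1 kcal/mol at B3LYP-D3(BJ)/def2-SVP, 27.9 kcal/mol at B3LYP-D3(BJ)/6-31G(d), 29.8 kcal/mol at M06-2X/def2-TZVP, 35.4 kcal/mol at PBE0-D3(BJ)/def2-SVP and 28.6 kcal/mol at ωB97M-V/def2-TZVP.

B: And each shift against the level of the geometries?

A: In electronic energy in the gas phase, the change from B3LYP-D3(BJ)/def2-SVP to B3LYP-D3(BJ)/6-31G(d)//B3LYP-D3(BJ)/def2-SVP lowers the barrier, counted from the reactant at its lowest located minimum, by 1.2 kcal/mol. Then, in electronic energy in the gas phase, the change from B3LYP-D3(BJ)/def2-SVP to M06-2X/def2-TZVP//B3LYP-D3(BJ)/def2-SVP moves the barrier, counted from the reactant at its lowest located minimum, by 0.7 kcal/mol, which counts as about the same. Finally, in electronic energy in the gas phase, the change from B3LYP-D3(BJ)/def2-SVP to PBE0-D3(BJ)/def2-SVP//B3LYP-D3(BJ)/def2-SVP raises the barrier, counted from the reactant at its lowest located minimum, by 6.3 kcal/mol.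

B: Where does the step lead?

A: The calculation finds a 12.3 kcal/mol reaction energy in electronic energy between the minima at the two ends of the path at ωB97M-V/def2-TZVP//B3LYP-D3(BJ)/def2-SVP in the gas phase. The same path also has an 18.5 kcal/mol reaction energy in electronic energy between the minima at the two ends of the path at B3LYP-D3(BJ)/def2-SVP in the gas phase. The two products show a 15.0 kcal/mol reaction energy in electronic energy between the separate, relaxed molecules of the two sides at ωB97M-V/def2-TZVP//B3LYP-D3(BJ)/def2-SVP in the gas phase. The blind forecast of 12.0 kcal/mol for the reaction energy in electronic energy between the separate, relaxed molecules of the two sides at ωB97M-V/def2-TZVP//B3LYP-D3(BJ)/def2-SVP in the gas phase lies 3.0 kcal/mol under the calculated value.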